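At first sight of the structures the forecaster reasoned that a separation of charge in the gas phase should be very costly. The step as drawn is `[C@:4]([O-:9])(OC(C)(C)C)([NH2+:8][C@@H](CC1CCCCC1)/C=C/[C@H]1[C@H](c2c[nH]cn2)C1)Oc1ccccc1.c1cc[nH:11][c:2](c1)=[O:1]>>C(/[C@H](CC1CCCCC1)[NH:8][C@:4](Oc1ccccc1)([OH:9])OC(C)(C)C)=C\[C@@H]1C[C@H]1c1c[nH]cn1.[OH:1][c:2]1[n:11]cccc1`. The change drawn is a proton relay through 2-pyridone which converts a zwitterionic tetrahedral adduct into the neutral one. On the left, C4 carries O9 with a formal negative charge and N8 with a formal positive charge, besides a tert-butoxy group and a phenoxy group. The pyridone bears H11 on N11 and O1 on C2. Two bonds form, O9-H11 and H8-O1, and two break, N8-H8 and N11-H11. On the right, both partners are neutral: the former H11 sits on O9 and the former H8 on O1.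

The forecaster pictured one concerted but very uneven event. A charged reactant of this kind should be a high, shallow minimum. The forecaster reasoned that neutralising it should release much energy. Little heavy-atom motion should be needed for the relay, and the forecaster concluded that both points should keep the barrier down. The forecaster judged the alkoxide oxygen to be by far the strongest base present. H11 should therefore be the first hydrogen to move. The highest point should come when H11 sits largely on O9, and a transient ion pair of pyridonate and ammonium should exist there. H8 should be only starting its transfer to O1 at that moment. The forecaster expected O9-H11 at that point to resemble a slightly elongated hydroxyl bond. N11-H11 should be strongly stretched in the same picture.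

The neural network potential OrbMol v2 produced both energies and geometries. Barriers start from the path's first minimum, in gas-phase electronic energy; in that minimum the molecules form one complex. The climb for this relay comes out as a 5.0 kcal/mol barrier. The blind forecast of 3.0 kcal/mol for the barrier proved 2.0 kcal/mol too low. Next comes a reaction energy that comes to -3.6 kcal/mol between the path's two minima, the products staying together as one complex. One arrangement and conformer of the partners was followed, and a lower one may exist.

The Wiberg bond orders were taken from GFN2-xTB. For H8 on N8, the computation shows N8-H8 measuring 1.05 Å in the path's first minimum and N8-H8 at 1.14 Å at the saddle. The same hydrogen on the pyridone side appears with H8-O1 measuring 1.41 Å in the transition state and H8-O1 at 1.00 Å at the product end. The bond orders around this hydrogen are N8-H8 with a bond order of 0.63 at the saddle and H8-O1 with a bond order of 0.25. Among the heavy atoms, the computed values are C4-O9 with a bond order of 1.11 and O1-C2 with a bond order of 1.38.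

Turning to H11, the oxygen side has O9-H11 with a bond order of 0.50. Its lengths are O9-H11 at 0.99 Å at the path's product end and O9-H11 at 1.16 Å in the transition state. The guess of 1.12 Å for O9-H11 proved 0.04 Å too short. On the nitrogen side stands N11-H11 with a bond order of 0.37. The lengths here are N11-H11 at 1.05 Å at the reactant end of the path and N11-H11 at 1.34 Å at the saddle point. The guess of 1.38 Å for N11-H11 ended up 0.04 Å too long. The potential approximates ωB97M-V/def2-TZVPD. The energy of the saddle point was lowered by three tenths of a kcal/mol, a correction fitted to DFT on related steps. The electronic energies contain no zero-point energy, while a hydrogen moves in this step.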